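`CC(C)(C)C1CC[C:8](=[O+:4][O-:7])[CH2:9]C1`

H9-O7 has to be made and H9-C9 has to be broken in `CC(C)(C)C1CC[C:8](=[O+:4][O-:7])[CH2:9]C1>>CC(C)(C)[C@@H]1CC[C:8]([O:4][OH:7])=[CH:9]C1`. The step drawn here, read from left to right, is a 1,4-shift of a hydrogen from the syn alkyl group of a carbonyl oxide to its end oxygen.

What is the reactant? It is a ring of six carbons, neutral overall. One ring carbon, C8, carries the carbonyl oxide unit: C8 is doubly bonded to O4, and O4 bears the formal positive charge. O4 is singly bonded to the end oxygen O7, which bears the formal negative charge. The ring carbon across from C8 carries a tert-butyl group.

Which hydrogen is the one that shifts? H9 sits on C9, a ring methylene carbon bonded directly to C8, and C9 carries a second hydrogen as well. O7 carries no hydrogen in the reactant. The atoms between H9 and O7 are C9, C8 and O4, in that sequence along the chain.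

What is new in the product? C9-C8 rises to a double bond inside the ring, and C8-O4 drops to a single bond. C9 now bears one hydrogen, C8 bears a hydroperoxide group, O7 holds the former H9, and both formal charges are gone.

The two barriers told here count from the reactant at its lowest located minimum; in this class one molecule passes through the saddle point; all at B3LYP-D3(BJ)/def2-SVP, geometries and harmonic frequencies too, as an ideal gas at 298.15 K and 1 atm. A Gibbs free energy of activation adds to the electronic barrier the changes in zero-point energy, thermal enthalpy and, times minus the temperature, entropy. This step shows 15.0 kcal/mol as electronic barrier and 13.4 kcal/mol in free energy, hence a correction of -1.6 kcal/mol. Four in five corrections among 63 counted steps of this class fall between -3.4 kcal/mol and -2.0 kcal/mol; the median is -2.4 kcal/mol; the step told here lies over that range. A margin of 1.0 kcal/mol around the electronic barrier less 2.4 kcal/mol took in at least four in five of these steps: keep it for a further step. What the median correction gives here, 12.6 kcal/mol, misses the computed 13.4 kcal/mol by 0.8 kcal/mol: inside the margin; the margin is the longer of that range's two sides from the median, so a step beyond the end nearer the median can still lie inside it.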